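`C[C:3]1=[C:8](C(F)(F)F)[C@H:10]2[C:1](=O)[O:6][C@@H:7]1[C:5](C(F)(F)F)=[CH:11]2>>O=[C:1]=[O:6].C[c:3]1[cH:7][c:5](C(F)(F)F)[cH:11][cH:10][c:8]1C(F)(F)F`

`C[C:3]1=[C:8](Br)[C@@H:10]2[C:1](=O)[O:6][C@H:7]1[C:5](C(F)(F)F)=[CH:11]2>>O=[C:1]=[O:6].C[c:3]1[cH:7][c:5](C(F)(F)F)[cH:11][cH:10][c:8]1Br`

Read from left to right, both reactions drawn here are of one class: each is a retro-Diels-Alder loss of carbon dioxide from the bicyclic adduct of a 2-pyrone and an alkyne.

Same in both the trifluoromethyl member and the bromo member: the skeleton, the atom labels and the bonds that change. Each reactant is a bicyclic lactone, a six-membered carbon ring spanned by a two-atom ester bridge. Note to self on the map: the bridgeheads are C10 and C7, each with one hydrogen. The ester bridge runs from C10 through C1, which carries the carbonyl oxygen, and O6 to C7. One carbon bridge is C3=C8, with a methyl group on C3. The other is C5=C11, with a trifluoromethyl group on C5 and a hydrogen on C11.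

Two bonds break in the same step, C10-C1 and C7-O6, and both ends of the ester bridge come away. No bond forms between atoms that were unbonded. O6-C1 rises to a double bond. In the carbon ring, C10-C11, C10-C8, C5-C7 and C7-C3 gain double-bond character, while C8-C3 and C11-C5, drawn double in the reactant, become bonds of a benzene ring.

The one change is the group on C8: a trifluoromethyl group in the trifluoromethyl member, a bromine atom in the bromo member. C8 loses no drawn bond itself, but it is bonded to C10, so the varied group sits next to a reacting atom.

The products are carbon dioxide, built from C1, O6 and the carbonyl oxygen, and a benzene ring with the methyl group on C3, the trifluoromethyl group on C5 and the varied group on C8.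

Two barriers that lie 1.0 kcal/mol or less apart count as too close to call; the kind of energy and the level stay the same throughout: electronic energy, at B3LYP-D3(BJ)/def2-SVP; one set of geometries, from the gas phase, serves both media; either member's barrier starts from the reactant at its lowest located minimum.

The trifluoromethyl member's barrier stands at 18.1 kcal/mol and the bromo member's at 16.6 kcal/mol in the gas phase: the two lie 1.5 kcal/mol apart, and the bromo member has the lower barrier.

In a conductor-like polarizable continuum model of toluene one finds a barrier of 18.0 kcal/mol for the trifluoromethyl member and of 16.2 kcal/mol for the bromo member: the two lie 1.8 kcal/mol apart, and the bromo member has the lower barrier.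

The trifluoromethyl member's barrier moves by -0.1 kcal/mol from the gas phase to the conductor-like model of toluene, the bromo member's by -0.4 kcal/mol; with its sign, as the bromo member's barrier less the trifluoromethyl member's, the gap reads -1.5 kcal/mol and then -1.8 kcal/mol: a move of 0.3 kcal/mol.

Across 329 counted pairs of 247 reactions in this class, a barrier's move has a median size of 0.5 kcal/mol, a gap's move one of 0.2 kcal/mol, and eight of ten gaps move by no more than 0.4 kcal/mol; of the 129 pairs with a called gap in the gas phase the order is the same in the conductor-like model of toluene for 115, the other way round for none and too close to call for 14; this pair is among those counted.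

Should a further pair of this class come up, what the gap is in the gas phase serves as the estimate in the conductor-like model of toluene, and eight of ten stay within 0.4 kcal/mol of that; a single barrier is another matter: its median move, 0.5 kcal/mol, is at least twice the gap's, 0.2 kcal/mol; the 0.4 kcal/mol comes from the spread of the gaps' moves and says nothing of the error of the continuum model.

Worked on this pair: a move of 0.3 kcal/mol, within the allowance of 0.4 kcal/mol; the bromo member has the lower barrier in the gas phase and in the conductor-like model of toluene alike: the order holds.

How often such an estimate holds was counted on some computed cases of the class; for further cases it may hold less often.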